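`Clc1ccc([CH:4]=[N+:5]=[N-:1])cc1.NC(=O)[CH:3]=[CH2:8]`

On the board we have an aryl ring with a para chlorine and a hydrogen on C4, with N5 and then the terminal N1 next to it, and on the other partner an amide group and a hydrogen on C3, with the methylene end C8 next to it: `Clc1ccc([CH:4]=[N+:5]=[N-:1])cc1.NC(=O)[CH:3]=[CH2:8]>>NC(=O)[C@@H:3]1[N:1]=[N:5][C@H:4](c2ccc(Cl)cc2)[CH2:8]1`.

As drawn, from left to right, this step is a 1,3-dipolar cycloaddition of a diazo compound to an alkene.

Two bonds form, C4-C8 and N1-C3, and C4-N5 and C8-C3 each drop to a single bond. The product carries a ring of five atoms, with N1 and N5 side by side in it and the amide group on C3.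

How high should the climb be? The forecaster reasoned that aryl diazo compounds are reactive dipoles. It reasoned that the amide would stay conjugated with the alkene and would keep its pi system polarized. The forecaster expected that electronic match to keep the barrier down. It judged that the chlorine would reduce the electron density at C4 slightly and would leave the picture unchanged.

And how far down should the step end? The forecaster reasoned that the step would trade two pi bonds for two sigma bonds. It reasoned that the aryl conjugation at C4 and the amide conjugation at C3 would be lost and would trim the energy released. It expected the new sigma bonds in a five-membered ring to keep the step strongly downhill.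

With the structures read, we fix our convention: unless the sentence names something else, read every energy as electronic energy at ωB97M-V/def2-TZVP on geometries from B3LYP-D3(BJ)/def2-SVP in the gas phase and every barrier as measured from the separated molecules.

Now the height of our one saddle point: the barrier in electronic energy above the separated molecules in the gas phase, always with the saddle point and the minima on both sides as optimised at B3LYP-D3(BJ)/def2-SVP, comes to 4.6 kcal/mol at B3LYP-D3(BJ)/def2-SVP, 7.6 kcal/mol at B3LYP-D3(BJ)/def2-TZVP, 6.0 kcal/mol at PBE0-D3(BJ)/def2-TZVP and 8.4 kcal/mol at ωB97M-V/def2-TZVP. The blind forecast of 11.0 kcal/mol for the barrier in electronic energy above the separated molecules at ωB97M-V/def2-TZVP//B3LYP-D3(BJ)/def2-SVP in the gas phase turned out 2.6 kcal/mol too high.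

We step along the levels next. Going from B3LYP-D3(BJ)/def2-SVP to B3LYP-D3(BJ)/def2-TZVP//B3LYP-D3(BJ)/def2-SVP, in electronic energy in the gas phase, raises the barrier, counted from the separated molecules, by 3.0 kcal/mol. Changing the functional as well, going from B3LYP-D3(BJ)/def2-SVP to PBE0-D3(BJ)/def2-TZVP//B3LYP-D3(BJ)/def2-SVP, in electronic energy in the gas phase, raises the barrier, counted from the separated molecules, by 1.4 kcal/mol.

Now we go to where the step leads. The path ends on a reaction energy of -32.3 kcal/mol at ωB97M-V/def2-TZVP//B3LYP-D3(BJ)/def2-SVP in the gas phase, in electronic energy, between the minima at the two ends of the path. Its geometry level gives a reaction energy of -24.3 kcal/mol at B3LYP-D3(BJ)/def2-SVP in the gas phase, in electronic energy, between the minima at the two ends of the path. We also have a reaction energy of -38.3 kcal/mol at ωB97M-V/def2-TZVP//B3LYP-D3(BJ)/def2-SVP in the gas phase, in electronic energy, between the separate, relaxed molecules of the two sides. The blind forecast of -32.0 kcal/mol for the reaction energy in electronic energy between the separate, relaxed molecules of the two sides at ωB97M-V/def2-TZVP//B3LYP-D3(BJ)/def2-SVP in the gas phase turned out 6.3 kcal/mol too high.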